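Look at the two sides as drawn: `O=c1n([C@H]2C[C@@H]([C@@H]([C:7]([O-:5])=O)O2)OC(=O)C)cc(c([nH]1)=O)F.[CH3:3][Br:1]>>Fc1cn(c(=O)[nH]c1=O)[C@@H]1O[C@@H]([C@@H](OC(C)=O)C1)[C:7]([O:5][CH3:3])=O.[Br-:1]`. In the bromomethane, C3 carries three hydrogens and Br1. In the substrate, O5 is the charged oxygen of the carboxylate group and is bonded to C7, and C7 hangs on a ring carbon that also bears the ring oxygen. What does the ring look like? It has five members, one of them oxygen, with an acetoxy group on one carbon and a fluorinated uracil ring, bonded through nitrogen, on another. In the product, O5-C3 is a new bond and C3-Br1 is lost, which leaves bromide as the second product.

The step is a displacement of halide from an alkyl halide by a carboxylate.

What is open here? How high is the barrier of this step? And does that height stay one number, whichever kind of energy you quote and wherever you count from?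

For any number you need a convention: barriers count from the separated molecules, as gas-phase electronic energy, unless noted. Both geometries and energies are those of the neural network potential OrbMol v2.

How high, then? The calculation yields a 5.6 kcal/mol barrier in electronic energy above the separated molecules. The path was traced from one starting conformer.

The next kind of energy for you to look at is free energy, and its low modes get the treatment after Grimme: each vibration's entropy lies between that of a harmonic oscillator and that of a free rotor, the softer the vibration the closer to the rotor, while zero-point energy and enthalpy stay harmonic. What does that do here? The barrier from the separated molecules grows by 12.8 kcal/mol once free energy (low modes treated after Grimme, at 298 K and 1 atm) takes the place of electronic energy. You now have an 18.4 kcal/mol barrier in free energy above the separate molecules.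

From where is the barrier counted? Two partners offer two zeros. Counting from the complex of the two partners instead of the separated molecules adds 9.9 kcal/mol to the electronic barrier. That gives you a 15.5 kcal/mol barrier in electronic energy above the two partners' complex. And in free energy? Here the computation finds a 17.0 kcal/mol barrier in free energy above the two partners' complex. The potential imitates ωB97M-V with def2-TZVPD.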